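The problem as it is set: two molecules react in one step, `N[C:3](=O)[O:9]O.C[CH2:4][CH3:5]>>C[CH:4]=[CH2:5].N[CH:3]=O.O[OH:9]`. The level is ωB97M-V/def2-TZVP//B3LYP-D3(BJ)/def2-SVP in the gas phase and the energies are given in electronic energy, unless something else is named; a barrier is counted from the separated molecules. How high is the barrier, and which of the two forming bonds to hydrogen, H5-C3 or H4-O9, is further along at the transition state?

What has to be known at the outset is who brings what. Partner A is `C[CH2:4][CH3:5]`, which bears H4, C4, C5 and H5, and partner B is `N[C:3](=O)[O:9]O`, which bears C3 and O9. As drawn, C5-H5 breaks and H5-C3 forms. C4-H4 breaks and H4-O9 forms. C3-O9 breaks, and C4-C5 rises to a double bond. The reacting atoms form a ring of six at the transition state.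

What would one say from the structures alone? The forecaster reasoned that both carbon-hydrogen bonds of the plain alkane are strong and offer no help to a building charge. It thought that the amino group on C3 feeds into the carbonyl group and leaves that carbon a poor taker of a hydride-like hydrogen. The forecaster judged the cleavage of the carbon-oxygen bond and the making of the oxygen-hydrogen bond to be the only helpful part. The barrier was therefore expected to sit high. The transfer of H4 to O9 was pictured as a proton going to a basic oxygen and should be fairly advanced. The forecaster reasoned that the transfer of H5 to C3 should be behind it, with the longer forming distance.

Now the height of the climb. The calculation finds a barrier of 99.2 kcal/mol in electronic energy above the separated molecules at ωB97M-V/def2-TZVP//B3LYP-D3(BJ)/def2-SVP in the gas phase. The blind forecast of 50.0 kcal/mol for the barrier in electronic energy above the separated molecules at ωB97M-V/def2-TZVP//B3LYP-D3(BJ)/def2-SVP in the gas phase came out 49.2 kcal/mol too low.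

Where do the two moving hydrogens stand at the top? The optimised saddle point has H5-C3 measuring 1.24 Å at the transition state and H4-O9 measuring 1.41 Å. On the bond to carbon, the forecast of 1.45 Å for H5-C3 came out 0.21 Å too long. For the oxygen end, the forecast of 1.30 Å for H4-O9 came out 0.11 Å too short, which counts as a hit.

Do lengths alone settle how far a bond has come? A second yardstick is needed: by bond order is meant the Wiberg bond order in the IAO basis, by charge the IAO charge, at B3LYP-D3(BJ)/def2-SVP. On that yardstick, H5-C3 has covered 66% of the way to its product bond order at the transition state, while H4-O9 has covered 38% of the way to its product bond order. The forecaster's guess that H5-C3 would be behind H4-O9, with the longer forming distance, did not hold.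

The answer: a barrier of 99.2 kcal/mol in electronic energy above the separated molecules at ωB97M-V/def2-TZVP//B3LYP-D3(BJ)/def2-SVP in the gas phase; H5-C3 further along than H4-O9 at the transition state.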